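Let us begin at the board with the drawn structures and with what sits on each reacting atom. We take the 2-furyl member as our drawing: `Clc1ccc([CH:7]=[N+:4]=[N-:8])cc1.c1coc([C:3]#[CH:5])c1>>Clc1ccc([C@@H:7]2[N:4]=[N:8][C:3](c3ccco3)=[CH:5]2)cc1`. On one side stands `[N-:8]=[N+:4]=[CH:7]c1ccc(Cl)cc1`. Its C7 carries a hydrogen and the chlorophenyl ring, N4 is the central nitrogen with the formal positive charge, and N8 is the terminal nitrogen with the formal negative charge. On the other side stands `[CH:5]#[C:3]c1ccco1`. Its C5 is the terminal alkyne carbon with its hydrogen, and its C3 carries the 2-furyl group. The chlorophenyl ring on C7 and the hydrogen on C5 are common to all four members. What varies sits directly on C3.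

Now the bond changes, which all four members share. Two bonds form in the same step, C7-C5 and N8-C3, and they close a ring of five atoms: C7, N4, N8, C3 and C5. C7-N4 drops to a single bond. C3 and C5 are joined by a triple bond in the drawing of the reactant and by a double bond in the drawing of the product, `Clc1ccc([C@H:7]2[CH:5]=[C:3](c3ccco3)[N:8]=[N:4]2)cc1`. There C7 is a ring carbon that still carries its hydrogen and the chlorophenyl ring, and the varied group stays on C3, next to N8.

Let us look at the four groups by the atom bonded directly to C3. In `C#Cc1ccco1` and `C#Cc1ncco1` that atom is a carbon of a ring. In the 2-furyl group this carbon has the ring oxygen as a neighbour, and in the oxazol-2-yl group it stands between the ring oxygen and the ring nitrogen. In `C#CCC#N` and `C#CC(F)F` that atom belongs to an open chain. In the cyanomethyl group it is a methylene carbon carrying the cyano group, and in the difluoromethyl group it is a carbon carrying one hydrogen and two fluorines. So the board holds two pairs, ring groups and chain groups, and the difference stands one bond away from a reacting atom.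

That leaves several open questions. How high is the climb in each member? Which other quantity changes from member to member along with it? How far have the two new bonds come at the saddle point?

We start with the heights, and with the convention for them. Unless something else is named, barriers are counted from the separated molecules and given in electronic energy, in the gas phase, at ωB97M-V/def2-TZVP//B3LYP-D3(BJ)/def2-SVP. The four saddle points stand, in rising order of the barrier in electronic energy above the separated molecules at ωB97M-V/def2-TZVP//B3LYP-D3(BJ)/def2-SVP in the gas phase: the difluoromethyl member, 12.7 kcal/mol; the oxazol-2-yl member, 14.2 kcal/mol, and the cyanomethyl member, 14.5 kcal/mol, and the 2-furyl member, 15.2 kcal/mol, about the same. Beside these values we write a range of 2.5 kcal/mol between the lowest and the highest value of the barrier in electronic energy above the separated molecules at ωB97M-V/def2-TZVP//B3LYP-D3(BJ)/def2-SVP in the gas phase in the series.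

The next quantity is the overall energy change. Does the reaction energy change from member to member along with the barrier? The four reactions stand, in rising order of the reaction energy in electronic energy between the separate, relaxed molecules of the two sides at ωB97M-V/def2-TZVP//B3LYP-D3(BJ)/def2-SVP in the gas phase: the cyanomethyl member, -56.2 kcal/mol, and the difluoromethyl member, -56.2 kcal/mol, and the 2-furyl member, -55.6 kcal/mol, and the oxazol-2-yl member, -55.4 kcal/mol, about the same.

Now we turn to geometry, one bond at a time. N8-C3 is the new bond at the carbon that carries the varied group. What is its length at the saddle point? The optimised structures stand, in rising order of the length of N8-C3 at the transition state: the cyanomethyl member, 2.31 Å, and the difluoromethyl member, 2.32 Å, about the same; the 2-furyl member, 2.37 Å; the oxazol-2-yl member, 2.42 Å.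

The other new bond joins C7 to the terminal alkyne carbon C5. What do we read for it in the ring pair? We find a C7-C5 distance of 2.20 Å at the transition state of the 2-furyl member and a C7-C5 distance of 2.15 Å at the transition state of the oxazol-2-yl member. The chain pair shows a C7-C5 distance of 2.24 Å at the transition state of the cyanomethyl member and a C7-C5 distance of 2.22 Å at the transition state of the difluoromethyl member.

Distances are one measure, and the bond orders give us another. How far has each new bond come along its own change? Bond orders are Wiberg bond orders in the IAO basis, at B3LYP-D3(BJ)/def2-SVP. In the 2-furyl member, C7-C5 stands at 31% of its change in bond order at the transition state of the 2-furyl member, and N8-C3 stands at 21% of its change in bond order. In the oxazol-2-yl member, C7-C5 stands at 33% of its change in bond order at the transition state of the oxazol-2-yl member, and N8-C3 stands at 19% of its change in bond order. Turning to the cyanomethyl member, C7-C5 stands at 29% of its change in bond order at the transition state of the cyanomethyl member, and N8-C3 stands at 23% of its change in bond order. For the difluoromethyl member, C7-C5 stands at 30% of its change in bond order at the transition state of the difluoromethyl member, and N8-C3 stands at 22% of its change in bond order. Placing the four on the path from reactants to product, the transition state is early in all four members.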